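`C[Si](C)(C)[N:4]=[N+:2]=[N-:6].N#C[CH:5]=[CH2:3]`

Two bonds have to be made: N4-C3 forms and N6-C5 forms. No bond is broken outright. The partners are the silyl azide `C[Si](C)(C)[N:4]=[N+:2]=[N-:6]` and the alkene `N#C[CH:5]=[CH2:3]`, which carries a cyano group on C5. N4 is the azide nitrogen that holds the trimethylsilyl group, N2 is the central nitrogen and N6 is the terminal one. C3 is the methylene end of the alkene. In the drawn product `C[Si](C)(C)[N:4]1[N:2]=[N:6][C@@H:5](C#N)[CH2:3]1` the silylated nitrogen is joined to the methylene carbon and the terminal nitrogen to the carbon with the cyano group. C3-C5 drops to a single bond, and N4-N2 drops to a single bond as well. At the saddle point the reacting atoms form a ring of five atoms.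

The saddle point and the minima on both sides were optimised at B3LYP-D3(BJ)/def2-SVP; every other level named below is a single point on those structures. What does a chemist who picks up a barrier for this ring closure need to ask? How high is the barrier at the level of the geometries? What does each of the other levels give for it? By how much does each differ from the starting value?

A convention comes before any energy: the level is B3LYP-D3(BJ)/def2-SVP in the gas phase and the energies are given in electronic energy, unless something else is named; a barrier is counted from the separated molecules. For the climb to the saddle point, with the saddle point and the minima on both sides kept as optimised at B3LYP-D3(BJ)/def2-SVP, the barrier in electronic energy above the separated molecules in the gas phase comes to 14.7 kcal/mol at B3LYP-D3(BJ)/def2-SVP, 18.6 kcal/mol at B3LYP-D3(BJ)/def2-TZVP, 21.8 kcal/mol at M06-2X/def2-TZVP, 16.8 kcal/mol at PBE0-D3(BJ)/def2-TZVP, 17.8 kcal/mol at ωB97X-D/def2-SVP and 21.9 kcal/mol at ωB97X-D/def2-TZVP.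

Next come the reaction energies, in the same order of levels. For the geometry's own level the computed result is a reaction energy in electronic energy between the separate, relaxed molecules of the two sides at B3LYP-D3(BJ)/def2-SVP in the gas phase that comes to -16.4 kcal/mol. Its single-point counterpart is a reaction energy in electronic energy between the separate, relaxed molecules of the two sides at B3LYP-D3(BJ)/def2-TZVP//B3LYP-D3(BJ)/def2-SVP in the gas phase that comes to -10.3 kcal/mol. Then follows a reaction energy in electronic energy between the separate, relaxed molecules of the two sides at M06-2X/def2-TZVP//B3LYP-D3(BJ)/def2-SVP in the gas phase that comes to -16.5 kcal/mol. The next entry is a reaction energy in electronic energy between the separate, relaxed molecules of the two sides at PBE0-D3(BJ)/def2-TZVP//B3LYP-D3(BJ)/def2-SVP in the gas phase that comes to -19.4 kcal/mol. The last two entries are a reaction energy in electronic energy between the separate, relaxed molecules of the two sides at ωB97X-D/def2-SVP//B3LYP-D3(BJ)/def2-SVP in the gas phase that comes to -23.0 kcal/mol and a reaction energy in electronic energy between the separate, relaxed molecules of the two sides at ωB97X-D/def2-TZVP//B3LYP-D3(BJ)/def2-SVP in the gas phase that comes to -17.1 kcal/mol.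

That leaves the shifts of the barrier against the level of the geometries. In electronic energy in the gas phase, the change from B3LYP-D3(BJ)/def2-SVP to B3LYP-D3(BJ)/def2-TZVP//B3LYP-D3(BJ)/def2-SVP raises the barrier, counted from the separated molecules, by 4.0 kcal/mol. In electronic energy in the gas phase, the change from B3LYP-D3(BJ)/def2-SVP to M06-2X/def2-TZVP//B3LYP-D3(BJ)/def2-SVP raises the barrier, counted from the separated molecules, by 7.1 kcal/mol. In electronic energy in the gas phase, the change from B3LYP-D3(BJ)/def2-SVP to PBE0-D3(BJ)/def2-TZVP//B3LYP-D3(BJ)/def2-SVP raises the barrier, counted from the separated molecules, by 2.2 kcal/mol. In electronic energy in the gas phase, the change from B3LYP-D3(BJ)/def2-SVP to ωB97X-D/def2-SVP//B3LYP-D3(BJ)/def2-SVP raises the barrier, counted from the separated molecules, by 3.2 kcal/mol. In electronic energy in the gas phase, the change from B3LYP-D3(BJ)/def2-SVP to ωB97X-D/def2-TZVP//B3LYP-D3(BJ)/def2-SVP raises the barrier, counted from the separated molecules, by 7.3 kcal/mol.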